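In the step `C1CCC[C:5](=[O+:4][O-:2])CC1.CC[OH:6]>>CC[O:6][C:5]1([O:4][OH:2])CCCCCC1`, how far has H6 moved from O6 toward O2 at the transition state? The step drawn here, read from left to right, is an addition of the O-H bond of a single water or alcohol molecule across a carbonyl oxide, computed in the gas phase. Partner A is `[O-:2][O+:4]=[C:5]1CCCCCC1`, which bears O2, O4 and C5, and partner B is `CC[OH:6]`, which bears H6 and O6. The ring of partner A has seven members. Its carbon C5 is double-bonded to O4, which carries a formal positive charge and is singly bonded to O2, the atom with the formal negative charge. Partner B has an ethyl group on O6, and H6 is the only hydrogen on that oxygen. Reading across the arrow, two bonds form, C5-O6 and O2-H6, and one breaks, O6-H6. C5-O4 drops to a single bond, and the formal charges are gone from the product, where C5 holds O6, O4 and two ring carbons. H6 passes from one oxygen to another, and O6 is the atom that both gives up H6 and acquires C5. Does an intermediate interrupt this passage, and how do the two bonds at H6 move relative to each other?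

By bond order is meant the Wiberg bond order in the IAO basis, by charge the IAO charge, at B3LYP-D3(BJ)/def2-SVP. The path has a single stage, and along the path O2-H6 and O6-H6 change together. The bond that breaks starts from an O6-H6 distance of 0.99 Å at the reactant end of the path. The saddle point has 2.02 Å for C5-O6 and 1.41 Å for O2-H6 and 1.10 Å for O6-H6 at the transition state. At the other end of the path stand a C5-O6 distance of 1.42 Å at the product end of the path and an O2-H6 distance of 0.98 Å. Lengths alone leave open how much of each change is done, and bond orders address that. C5-O6 has covered 34% of the way to its product bond order at the transition state, and O2-H6 has covered 26% of the way to its product bond order. For the bond that breaks, O6-H6 has covered 25% of the way to its product bond order, and at the transition state, O2-H6 and O6-H6 are about equally far along. On average the three forming and breaking bonds stand at 28% of their change in bond order at the transition state, and the transition state is early.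

Which partner supplies electrons on the way to this point? Partner B has given up 0.04 e of charge at the transition state, and partner A has taken up 0.04 e of charge at the transition state. What does it cost to bend each partner into shape, and what is returned when they meet? The level is ωB97M-V/def2-TZVP//B3LYP-D3(BJ)/def2-SVP in the gas phase, the energies are given in electronic energy and a barrier is counted from the complex of the two partners, unless something else is named. Partner A requires 21.0 kcal/mol of electronic energy to distort partner A into its transition-state shape at B3LYP-D3(BJ)/def2-SVP in the gas phase. Partner B requires 7.9 kcal/mol of electronic energy to distort partner B into its transition-state shape at B3LYP-D3(BJ)/def2-SVP in the gas phase. Against these costs stands an electronic interaction energy of -33.9 kcal/mol between the two distorted partners at the transition state at B3LYP-D3(BJ)/def2-SVP in the gas phase. How high is the pass itself? The calculation gives a barrier of 6.4 kcal/mol in electronic energy above the complex of the two partners at ωB97M-V/def2-TZVP//B3LYP-D3(BJ)/def2-SVP in the gas phase. Where does the step end? The path closes with a -32.8 kcal/mol reaction energy in electronic energy between the minima at the two ends of the path at ωB97M-V/def2-TZVP//B3LYP-D3(BJ)/def2-SVP in the gas phase.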